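Student: When the three-membered ring of `C=NNC1(O)CC1` opens and a larger ring closes, which bond moves, and how high is the climb?

Let us begin with what the drawing shows. In `O[C:7]1([NH:4][N:6]=[CH2:1])C[CH2:2]1` the carbon C7 belongs to a three-membered carbon ring and carries two further groups: a hydroxyl group and the nitrogen N4. N4 bears a hydrogen and is joined to N6, and N6 is drawn with a double bond to the terminal methylene carbon C1. C2 is one of the two methylene carbons of the small ring. In the product `O[C-:7]1C[CH2:2][CH2:1][N:6]=[NH+:4]1` the atoms C7, N4, N6, C1 and C2 stand, with the remaining ring methylene, in a six-membered ring. To get there, C7-C2 breaks. C2-C1 forms. As drawn, the product has a formal negative charge on C7 and a formal positive charge on N4, and the double bond is drawn between the two nitrogens.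

What would one say from the drawings alone? A forecaster who saw only the structures expected the ring bond at C7 to lengthen before C2 came within bonding reach of C1. It reasoned that C2 has a long way to travel around the chain, and that a hydroxyl group alone should do poorly at stabilising the charge gathering on C7. The transition state should therefore look like the charge-separated product, so the forecaster judged it late. The forecaster thought a poorly stabilised carbanion would make the barrier high for a thermal step of one molecule. It also expected a single passage through one transition state, without a shelf on the way.

Now follow the path itself. Two conventions are needed for that: by bond order is meant the Wiberg bond order in the IAO basis, and unless something else is named, an energy here is an electronic energy at B3LYP-D3(BJ)/def2-SVP in the gas phase, and a barrier is counted from the minimum at the reactant end of the path.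

Look at the two carbon-carbon distances near the reactant end: at 3% of the stretch of the path in which the bonds change the electronic energy at B3LYP-D3(BJ)/def2-SVP in the gas phase is 15.8 kcal/mol above the minimum at the reactant end of the path, with C2-C1 at 2.80 Å (bond order 0.03), C7-C2 at 1.70 Å (0.86).

The next thing to ask is where the top of the path lies. In the calculation the transition state comes at 50% of the stretch of the path in which the bonds change. On that location, the blind forecast that the transition state would be late does not hold: judged by how far the bond changes have come, the transition state is central.

How do the two bonds stand relative to each other on the way? C7-C2 is half changed at 41% of the stretch of the path in which the bonds change, and C2-C1 is half changed at 60% of that stretch. Concerning the sequence, the blind forecast that C7-C2 would change before C2-C1 along the path holds: along the path C2-C1 lags behind C7-C2. The forecast that the path would run in one stage holds: along the path the bonds change in one stage.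

Now go to the product end and look at the same two distances again: at 96% of the stretch of the path in which the bonds change the electronic energy at B3LYP-D3(BJ)/def2-SVP in the gas phase is 12.8 kcal/mol above the minimum at the reactant end of the path, with C2-C1 at 1.82 Å (bond order 0.89), C7-C2 at 2.32 Å (0.05).

That leaves the height of the top. The path's own level yields a barrier of 42.9 kcal/mol in electronic energy above the minimum at the reactant end of the path at B3LYP-D3(BJ)/def2-SVP in the gas phase. A single-point energy on the same geometries gives a barrier of 48.2 kcal/mol in electronic energy above the minimum at the reactant end of the path at ωB97M-V/def2-TZVP//B3LYP-D3(BJ)/def2-SVP in the gas phase. As for the height, the blind forecast of 45.0 kcal/mol for the barrier in electronic energy above the minimum at the reactant end of the path at B3LYP-D3(BJ)/def2-SVP in the gas phase was 2.1 kcal/mol too high.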